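To the forecaster, the step was a single cyclic reshuffling in a neutral molecule, and it reasoned that three events would happen at once. The starting aldehyde is `C#[C:3][C@@H:9](C[OH:4])[CH:2]=[O:5]` and the epoxy alcohol that comes out of it is `C#[C:3][C@H:2]([OH:5])[C@H:9]1C[O:4]1`. Read off the drawn structures, the alkynyl carbon C3 leaves the stereocentre C9 and attaches to the carbonyl carbon C2. The hydroxyl oxygen O4 attaches to C9, so a three-membered ring of two carbons and one oxygen appears in the product. The hydrogen H4 passes from O4 to the former carbonyl oxygen O5.

The forecaster reasoned that turning a carbonyl compound into a small oxygen ring would cost energy. It inferred that the saddle point should therefore look like the product side and be late. The forecaster thought that the alkynyl group could bridge C9 and C2 through its pi system, which should help the migration. It argued that nothing would stabilise charge in the gas phase. The forecaster judged that the hydroxyl oxygen would be a poor nucleophile toward a saturated carbon, and it judged that the carbonyl oxygen would be only weakly basic. The proton transfer was therefore expected to bring small relief, and the barrier was expected to be high. With C3 bridging, the forecaster pictured the bond from C9 to C3 as already stretched at the saddle point. In a late geometry H4 should be mostly handed over to O5, so the bond from O4 to H4 was expected to be stretched as well.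

The geometry comes before any energy. In the optimised saddle point the reacting atoms form a ring of six atoms, and the structure has a single imaginary frequency of 667i cm-1. The migrating bond starts with C9-C3 at 1.46 Å at the reactant end of the path, and the saddle point shows C9-C3 at 2.00 Å at the transition state. The forecast of 2.00 Å for C9-C3 is exactly the calculated value and counts as a hit. The new attachment of the alkynyl carbon appears as C2-C3 at 1.54 Å, and the ring-closing contact as O4-C9 at 2.03 Å.

The hydrogen is the next question. The hydroxyl group begins with O4-H4 at 0.97 Å at the reactant end of the path, and the calculation finds O4-H4 at 1.08 Å at the transition state, beside O5-H4 at 1.45 Å. On this oxygen-hydrogen distance, the forecast of 1.20 Å for O4-H4 is 0.12 Å longer than the calculated value and counts as a hit. In the motion across the saddle point, O5-H4 makes up 57% of the stretching of the several forming and breaking bonds in the imaginary mode, and O4-H4 makes up 21% of the stretching of the several forming and breaking bonds in the imaginary mode.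

How far has each bond come? For this question charges are IAO charges and bond orders are Wiberg bond orders in the IAO basis. For the carbon migration, C9-C3 has made 74% of its change in bond order at the transition state, and C2-C3 has made 81% of its change in bond order. For the ring closure, O4-C9 has made 32% of its change in bond order. For the hydrogen, O4-H4 has made 29% of its change in bond order, and O5-H4 has made 29% of its change in bond order. The guess that H4 would be mostly handed over to O5 does not hold: the hydrogen is still mainly on O4. Over all five, on average the several forming and breaking bonds stand at 49% of their change in bond order. As to the place of the saddle point on the path, the blind forecast that the transition state would be late does not hold: this is a central transition state.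

The height of the climb remains. For the energies, what follows is electronic energy at B3LYP-D3(BJ)/def2-SVP in the gas phase wherever nothing else is named, with each barrier counted from the minimum at the reactant end of the path. The product end lies at a reaction energy of 25.1 kcal/mol in electronic energy between the minima at the two ends of the path at B3LYP-D3(BJ)/def2-SVP in the gas phase. The computed path has a 77.9 kcal/mol barrier in electronic energy above the minimum at the reactant end of the path at B3LYP-D3(BJ)/def2-SVP in the gas phase. Against that value, the blind forecast of 50.0 kcal/mol for the barrier in electronic energy above the minimum at the reactant end of the path at B3LYP-D3(BJ)/def2-SVP in the gas phase lies 27.9 kcal/mol under the calculated value.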